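Start with what you can read off the drawing: `COC[N:9]([CH:1]=[O:8])[Si:5](C)(C)C>>COC/[N:9]=[CH:1]/[O:8][Si:5](C)(C)C`. What sits on N9? Three groups: a formyl group through C1, a trimethylsilyl group through Si5, and a methoxymethyl group through its methylene carbon. N9 carries no hydrogen, and it is the nitrogen of a formamide. What sits next to it? C1 bears one hydrogen and is doubly bonded to O8, and O8 bears nothing else. Si5 bears three methyl groups besides N9. Both molecules are neutral as drawn, and they are isomers.

As drawn, from left to right, this step is a 1,3-shift of a silyl group from nitrogen to oxygen.

Which atoms take part? Trace the chain in the reactant: Si5 to N9, N9 to C1, C1 to O8. The two ends of that chain, Si5 and O8, have no bond between them on the left-hand side. Which bonds change? Four of them, and all four lie along this short stretch. Si5-O8 forms. Si5-N9 breaks. N9-C1 rises to a double bond. C1-O8 drops to a single bond. Count them again: one bond forms, one breaks, and two change their order. What stays as it was? The methoxymethyl group, the hydrogen on C1 and the three methyl groups on Si5 appear on both sides, bonded as before. Si5 has four bonds on each side, with oxygen now in the place of nitrogen. What is new in the product? N9 now bears a double bond to C1, and O8 now bears the silyl group. As drawn, the methoxymethyl group on N9 and O8 on C1 stand trans across that double bond.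

The geometries come from B3LYP-D3(BJ)/def2-SVP; the barriers, electronic energies in the gas phase, count from the reactant at its lowest located minimum.

-2.9 kcal/mol: by so much this step's barrier moves from B3LYP-D3(BJ)/def2-SVP, 24.0 kcal/mol, to ωB97M-V/def2-TZVP, 21.1 kcal/mol.

The class's own record, 105 steps computed alike: a median move of -2.1 kcal/mol, eight of ten from -3.5 kcal/mol to -1.5 kcal/mol: this step lies inside that span.

The barrier at B3LYP-D3(BJ)/def2-SVP with the class's median added came within 1.4 kcal/mol of the barrier at ωB97M-V/def2-TZVP in eight of ten or more of these steps: allow for as much on a next step of the class.

This step's own sum, 21.9 kcal/mol, misses its barrier at ωB97M-V/def2-TZVP by 0.8 kcal/mol: within the allowance; with nothing added the two barriers lie 2.9 kcal/mol apart; this step is itself among the 105 steps counted.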